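The forecaster had before it only the drawn structures, the bonds that change, and the kind of quantity asked for; no computed length, bond order or energy was available to it. The starting material is `C#C[C@H](OC=C)c1ccc([N+](=O)[O-])cc1`, in labelled form `O=[N+]([O-])c1ccc([C@H:1]([C:4]#[CH:8])[O:6][CH:7]=[CH2:3])cc1`, and the product is `[O:6]=[CH:7][CH2:3][CH:8]=[C:4]=[CH:1]c1ccc([N+](=O)[O-])cc1`. As drawn, C1 carries the nitro-substituted aryl ring, the alkyne carbon C4 and the ether oxygen O6. The oxygen is joined in turn to the vinyl group made of C7 and C3. In the product the aryl-bearing carbon stands at one end of an allene, and a methylene group links the other end of that allene to an aldehyde. Reading one structure against the other, C3-C8 forms and O6-C1 breaks. The six atoms C1, C4, C8, C3, C7 and O6 are the ones involved.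

The forecaster pictured a single cyclic event with no intermediate. It reasoned that the aryl ring on C1 would spread out whatever electron deficiency develops there as the bond to oxygen lengthens, so that this bond should already be stretched while the new carbon-carbon contact should still be long. The forecaster thought that the nitro group would work slightly against this help, but that the conjugation with the ring should count for more. It reasoned that the linear alkyne carbon would make bond formation geometrically less easy, which should keep the barrier from being small. The forecaster argued that forming an aldehyde and an allene should release much energy, so the transition state should not be late. To the forecaster, the two distances it pictured would add up to a central transition state.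

The optimised saddle point is a ring of six reacting atoms. The bond that opens starts from an O6-C1 distance of 1.42 Å at the reactant end of the path, and the calculation finds an O6-C1 distance of 1.88 Å at the transition state. On this length, the forecast of 2.00 Å for O6-C1 was 0.12 Å too long, which counts as a hit. The new carbon-carbon contact shows a C3-C8 distance of 2.43 Å, to be set beside a C3-C8 distance of 1.51 Å at the product end of the path. The blind forecast of 2.25 Å for C3-C8 at the transition state was 0.18 Å too short.

Distances alone do not say how far each bond has come, and for that question a convention is needed: bond orders are Wiberg bond orders in the IAO basis and charges are IAO charges, at B3LYP-D3(BJ)/def2-SVP. The saddle point has a bond order of 0.45 for O6-C1 at the transition state and a bond order of 0.23 for C3-C8. Expressed as progress, O6-C1 stands at 52% of its change in bond order, whereas C3-C8 stands at 23% of its change in bond order. The calculation also states that at the transition state, O6-C1 is further along than C3-C8. The remaining four bonds of the ring can be read in the same terms: the enol ether side shows a bond order of 1.34 for C7-O6 at the transition state and a bond order of 1.58 for C3-C7. On the propargyl side stand a bond order of 1.29 for C1-C4 and a bond order of 2.56 for C4-C8. As a single figure, on average the two forming and breaking bonds stand at 37% of their change in bond order. Concerning the position of the saddle point along the path, the blind forecast that the transition state would be central does not hold: this is an early transition state.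

What remains is the energy, and here a second convention applies: unless something else is named, an energy here is an electronic energy with zero-point energy at ωB97M-V/def2-TZVP on geometries from B3LYP-D3(BJ)/def2-SVP in the gas phase, and a barrier is counted from the minimum at the reactant end of the path. The product end lies at a -25.7 kcal/mol reaction energy in electronic energy with zero-point energy between the minima at the two ends of the path at ωB97M-V/def2-TZVP//B3LYP-D3(BJ)/def2-SVP in the gas phase. The climb to the saddle point comes out as a 28.0 kcal/mol barrier in electronic energy with zero-point energy above the minimum at the reactant end of the path at ωB97M-V/def2-TZVP//B3LYP-D3(BJ)/def2-SVP in the gas phase. For that quantity, the blind forecast of 27.0 kcal/mol for the barrier in electronic energy with zero-point energy above the minimum at the reactant end of the path at ωB97M-V/def2-TZVP//B3LYP-D3(BJ)/def2-SVP in the gas phase was 1.0 kcal/mol too low, which counts as a hit.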